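The case taken up in this discussion is `O=C(c1ccc([C:4]#[N+:1][S-:8])cc1)C(F)(F)F.[CH:7]#[CH:5]>>O=C(c1ccc(-[c:4]2[n:1][s:8][cH:5][cH:7]2)cc1)C(F)(F)F`, and what stands on the reacting atoms can be read straight from that drawing. In `O=C(c1ccc([C:4]#[N+:1][S-:8])cc1)C(F)(F)F` a chain of three atoms carries the reaction. C4 is joined by a triple bond to N1, which bears a formal positive charge, and N1 is joined by a single bond to S8, which bears a formal negative charge. Neither N1 nor S8 carries a substituent. C4 is bonded to a benzene ring, and this aryl group is the one substituent on the chain. At the position para to C4 the ring bears a trifluoroacetyl group, whose carbonyl carbon is joined to the ring and to a trifluoromethyl group. That group therefore sits on no reacting atom and is separated from C4 by the ring. In `[CH:7]#[CH:5]`, the parent alkyne, C7 and C5 are joined by a triple bond, and each bears one hydrogen and nothing else. As drawn the two alkyne carbons are alike, so the alkyne offers a single way of joining.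

The step drawn here, read from left to right, is a 1,3-dipolar cycloaddition of a nitrile sulfide to an alkyne.

Read against the labels, the step joins the two ends of the three-atom chain to the two carbons of the alkyne. C4-C7 forms between the carbon that bears the aryl group and one alkyne carbon, giving a new carbon-carbon bond. S8-C5 forms between the unsubstituted sulfur and the other alkyne carbon, giving a new sulfur-carbon bond. Two bonds form, and no bond breaks. C4-N1 starts as a triple bond and ends as a ring bond of the product, and C7-C5 does the same. The product `O=C(c1ccc(-[c:4]2[n:1][s:8][cH:5][cH:7]2)cc1)C(F)(F)F` holds a new five-membered ring, an isothiazole. That ring runs from C4 through N1, S8, C5 and C7 and closes back on C4. The aryl group stands on C4, next to N1, while C5 and C7 each still bear their hydrogen. S8 is now bonded to N1 and C5, and the formal charges of the chain no longer appear in the drawing. The trifluoroacetyl group stands at the para position of the ring, drawn the same on both sides.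

Counted from the complex of the two partners, the energies are electronic, at B3LYP-D3(BJ)/def2-SVP in the gas phase; how far a bond has come is measured by the share made of its change in Wiberg bond order from end to end of the path. The step has a barrier of 12.2 kcal/mol and a reaction energy of -77.9 kcal/mol. The saddle point in numbers: C4-C7 2.28 Å (bond order 0.24) and S8-C5 2.78 Å (bond order 0.22). There the two forming bonds have come 18% of their way on the mean; in its class, 205 steps computed alike, the median is 18% and eight of ten lie between 16% and 20%: this step lies inside that span. Cut in two at their median reaction energy, -75.4 kcal/mol, these steps part so: the more downhill half has its saddle points at a median of 17%, the other half at 19%: in this class the bonds have come less far at the saddle points of the more downhill steps; this step is of the more downhill half. Its class beside two others computed alike, in the order of their median reaction energies; each gives that median and the median of how far the bonds have come at the saddle points: this step's own class, 205 steps: -75.4 kcal/mol, 18%; 90 steps of the kind a [3,3]-sigmatropic rearrangement of an allylic imidate to an amide (the Overman type): -19.1 kcal/mol, 45%; 67 steps of the kind a [1,7]-sigmatropic hydrogen shift: -3.7 kcal/mol, 49%. A next step of this step's class has 2 points to allow for around the class's median: eight of ten or more of its steps keep within that; less far the more downhill that next step is. This step's reaction energy is better taken from ωB97M-V/def2-TZVP, which on the same geometries gives -85.9 kcal/mol. At ωB97M-V/def2-TZVP the median reaction energy for this step's class would be about -83 kcal/mol in place of -75.4 kcal/mol.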